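The forecaster saw the structures and the bonds that change, and it saw no number of the calculation. The step as drawn is `C/[CH:7]=[S+:8]/[O-:6].CC(=O)O[C:5]1=[CH:9]CCCC1>>CC(=O)O[C@@:5]12CCCC[C@@H:9]1[C@H:7](C)[S:8][O:6]2`. The step drawn here, read from left to right, is a 1,3-dipolar cycloaddition of a sulfine (a thiocarbonyl oxide) to an alkene. The ring that holds the reacting double bond sits under the dipole's middle atom, and the group on that ring's reacting carbon points away from that atom. Partner A is `C/[CH:7]=[S+:8]/[O-:6]`, which bears O6, C7 and S8, and partner B is `CC(=O)O[C:5]1=[CH:9]CCCC1`, which bears C5 and C9.

Partner A is a chain of three heavy atoms with a methyl group at one end: S8 stands between O6 and C7, with a formal positive charge on S8 and a formal negative charge on O6, and C7 carries the methyl group and one hydrogen. In partner B a double bond joins C5 and C9 inside a six-membered ring. C5 carries the acetate oxygen, and C9 carries one hydrogen. Two bonds form, C7-C9 and O6-C5. C9-C5 drops to a single bond, and C7-S8 drops to a single bond. The product holds a five-membered ring with sulfur and oxygen side by side, fused to the six-membered ring.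

The forecaster reasoned that C7 was the electrophilic end of the dipole and that O6 was its nucleophilic end. It reasoned that the acetoxy oxygen would feed electron density through the double bond onto C9. The forecaster thought that C5 could best bear positive charge. The forecaster expected C7-C9 to be rather short at the transition state because this contact should release the most charge transfer. The forecaster expected O6-C5 to stay long at that point because O6 would be a small end of the dipole whose bonding should develop late. For the barrier, the alkene should do better than an unactivated one. The forecaster expected the ring fusion at C5 and C9 to add some cost, and it guessed one figure for the barrier from these points. The forecaster reasoned that one bond would have made good progress and that the other would be only beginning. It concluded that the transition state would be central overall.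

In the calculation, the path runs in one stage, through a saddle point with a single imaginary frequency of 453i cm-1. The optimised structure has C7-C9 at 2.18 Å at the transition state. The forecast of 2.15 Å for C7-C9 was 0.03 Å too short, which counts as a hit. For the other new bond, the same structure has O6-C5 at 2.18 Å, and the forecast of 2.50 Å for O6-C5 was 0.32 Å too long. Then come C7-C9 at 1.54 Å at the product end of the path and O6-C5 at 1.39 Å.

How far have the bonds come at the saddle point? By bond order is meant the Wiberg bond order in the IAO basis, by charge the IAO charge, at B3LYP-D3(BJ)/def2-SVP. The optimised structure shows C7-C9 with a bond order of 0.41 at the transition state and O6-C5 with a bond order of 0.28. Among the bonds already present, it shows C7-S8 with a bond order of 1.29, C9-C5 with a bond order of 1.42 and S8-O6 with a bond order of 1.12. C7-C9 has made 42% of its change in bond order, and O6-C5 has made 28% of its change in bond order. On average the two forming bonds stand at 35% of their change in bond order, with a synchronicity of 0.80 at the transition state. The blind forecast that the transition state would be central does not hold: this is an early transition state.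

The energies remain. Unless something else is named, an energy here is an enthalpy at ωB97M-V/def2-TZVP on geometries from B3LYP-D3(BJ)/def2-SVP in the gas phase, and a barrier is counted from the separated molecules. Turning to the frontier orbitals of the two partners, the gap from the HOMO of partner B to the LUMO of partner A at B3LYP-D3(BJ)/def2-SVP, 4.4 eV, is smaller than the gap from the HOMO of partner A to the LUMO of partner B at B3LYP-D3(BJ)/def2-SVP, 6.5 eV. Partner A carries an electronic distortion energy of partner A of 14.6 kcal/mol at B3LYP-D3(BJ)/def2-SVP in the gas phase. Partner B carries an electronic distortion energy of partner B of 12.5 kcal/mol at B3LYP-D3(BJ)/def2-SVP in the gas phase. Against these stands an electronic interaction energy of -20.9 kcal/mol between the two distorted partners at the transition state at B3LYP-D3(BJ)/def2-SVP in the gas phase. A first measure of the climb is a barrier in electronic energy above the separated molecules at B3LYP-D3(BJ)/def2-SVP in the gas phase that comes to 6.3 kcal/mol. Across the whole step the calculation reaches a reaction energy of -38.9 kcal/mol in enthalpy between the separate, relaxed molecules of the two sides at ωB97M-V/def2-TZVP//B3LYP-D3(BJ)/def2-SVP in the gas phase. The climb itself comes out as a barrier in enthalpy above the separated molecules at ωB97M-V/def2-TZVP//B3LYP-D3(BJ)/def2-SVP in the gas phase that comes to 19.7 kcal/mol. The blind forecast of 20.0 kcal/mol for the barrier in enthalpy above the separated molecules at ωB97M-V/def2-TZVP//B3LYP-D3(BJ)/def2-SVP in the gas phase was 0.3 kcal/mol too high, which counts as a hit.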